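Question: how does the computed barrier for the insertion of `[NH:9]=[C:7]=O` into the ring of `C[CH:3]1C/[C:5]1=N\O` depend on the level at which the energy is evaluated?

At the saddle point the reacting atoms C3, C5, N9 and C7 form a ring of four atoms, and every bond that changes lies in it. In the labelled reaction `C[CH:3]1C/[C:5]1=N\O.O=[C:7]=[NH:9]>>C[CH:3]1C/[C:5](=N\O)[NH:9][C:7]1=O`, C3 carries the methyl group and C5 carries the oxime nitrogen; the two are ring neighbours in `C[CH:3]1C/[C:5]1=N\O`. The isocyanic acid `O=[C:7]=[NH:9]` brings C7 and N9. The ring bond C3-C5 breaks. In the same step C3-C7 forms and N9-C5 forms. C7 and N9 thereby enter between C3 and C5, so the small carbocycle grows into the lactam ring of `C[CH:3]1C/[C:5](=N\O)[NH:9][C:7]1=O`, with the carbonyl group next to C3 and the N-H group next to C5.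

The saddle point and the minima on both sides were optimised at B3LYP-D3(BJ)/def2-SVP in the gas phase; the other levels are single points on those structures. What does each of them do to the barrier, and how high is the barrier at each?

The convention comes next: barriers are counted from the separated molecules; unless something else is named they are given in electronic energy, in the gas phase, at B3LYP-D3(BJ)/def2-SVP.

Now the shifts. On the optimised structures, going from B3LYP-D3(BJ)/def2-SVP to M06-2X/def2-TZVP//B3LYP-D3(BJ)/def2-SVP, in electronic energy in the gas phase, raises the barrier, counted from the separated molecules, by 5.0 kcal/mol. Likewise, going from B3LYP-D3(BJ)/def2-SVP to ωB97M-V/def2-TZVP//B3LYP-D3(BJ)/def2-SVP, in electronic energy in the gas phase, raises the barrier, counted from the separated molecules, by 3.4 kcal/mol.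

As for the barriers themselves, keeping the structures of the saddle point and of the minima on both sides as B3LYP-D3(BJ)/def2-SVP gave them, the barrier in electronic energy above the separated molecules in the gas phase is 58.4 kcal/mol at B3LYP-D3(BJ)/def2-SVP, 63.4 kcal/mol at M06-2X/def2-TZVP and 61.8 kcal/mol at ωB97M-V/def2-TZVP.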